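At the reactant end of the path lies a single molecule, and all that happens in this step happens inside it. The reaction as drawn is `c1cc(-c2ccncc2)[c:9]([N:8]=[N+:4]=[N-:2])[n:3]c1>>c1cc(-c2ccncc2)[c:9]2[n:8][n:4][n:2][n:3]2c1`. As drawn, from left to right, this step is an azide-tetrazole ring closure.

Read the left-hand structure atom by atom. A pyridine ring carries two substituents on neighbouring carbons. The ring carbon C9 bears a chain of three nitrogens, N8, N4 and N2, and stands directly next to the ring nitrogen N3. N8 is the chain's attachment to the ring and N2 is its free terminus. As drawn, N4 carries a formal positive charge and N2 a formal negative one. The carbon on the other side of C9 carries a second pyridine ring, joined through the carbon opposite its nitrogen. In the drawn change, that second ring stays as it is.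

The right-hand structure holds the same atoms in a new arrangement. The terminal N2 is now bonded to N3, so the chain has become part of a ring. N3-N2 is the one new bond as drawn, and none breaks. The product has a five-membered ring fused to a six-membered ring. The atoms of the new ring are C9, N8, N4, N2 and N3, and the formal charges of the chain are gone. Bond orders are Wiberg bond orders in the IAO basis and charges are IAO charges. On that measure two further bonds take part: the order of C9-N8 goes up and that of N4-N2 goes down.

Three questions stand open. How high is the barrier on the way from one structure to the other? Where along the stretch of changing bonds does the transition state lie? And does the path have one stage or more?

The level is B3LYP-D3(BJ)/def2-SVP in the gas phase and the energies are given in electronic energy, unless something else is named; a barrier is counted from the minimum at the reactant end of the path. The distance to watch is N3-N2, the new bond, between the chain terminus and the ring nitrogen. At 3% of the stretch of the path in which the bonds change the electronic energy at B3LYP-D3(BJ)/def2-SVP in the gas phase is 14.0 kcal/mol above the minimum at the reactant end of the path, with N3-N2 at 2.43 Å (bond order 0.10).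

The next place to look is the top of the profile. The calculation finds a barrier in electronic energy above the minimum at the reactant end of the path at B3LYP-D3(BJ)/def2-SVP in the gas phase that comes to 19.6 kcal/mol. Beside it stands a barrier in electronic energy above the minimum at the reactant end of the path at ωB97M-V/def2-TZVP//B3LYP-D3(BJ)/def2-SVP in the gas phase that comes to 19.7 kcal/mol.

Where does that top lie? The transition state comes at 45% of the stretch of the path in which the bonds change. At the saddle point the eye returns to the atoms N3 and N2. At 45% of the stretch of the path in which the bonds change the electronic energy at B3LYP-D3(BJ)/def2-SVP in the gas phase is 19.6 kcal/mol above the minimum at the reactant end of the path, with N3-N2 at 2.01 Å (bond order 0.42). Judged by how far the bond changes have come, the transition state is early. At what place on the stretch does the new bond reach the midpoint of its change? N3-N2 reaches half of its change at 60% of the stretch of the path in which the bonds change. As for the number of stages, the path has a single stage.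

Past the saddle point, N3 and N2 are again the atoms to look at. At 97% of the stretch of the path in which the bonds change the electronic energy at B3LYP-D3(BJ)/def2-SVP in the gas phase is 3.7 kcal/mol above the minimum at the reactant end of the path, with N3-N2 at 1.44 Å (bond order 1.09). The point at 97% of that stretch is not the path's end: its energy stands 4.6 kcal/mol above the minimum at the product end of the path. The step has a reaction energy of -0.9 kcal/mol in electronic energy between the minima at the two ends of the path at B3LYP-D3(BJ)/def2-SVP in the gas phase.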